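What is the barrier of the step `[CH:7]#[N+:3][NH-:6].CC(C)(C)OC(=O)[C:4](C)=[CH2:2]>>CC(C)(C)OC(=O)[C@:4]1(C)[CH:7]=[N:3][NH:6][CH2:2]1`, and on which kind of energy and which starting point does its value depend?

In the first partner C7, N3 and N6 form a chain. C7 bears one hydrogen, N3 carries the positive formal charge, and N6 carries the negative formal charge and one hydrogen. In the second partner C4 bears a methyl group and a tert-butyl ester group, while C2 is the methylene end of the double bond C4-C2. C7-C4 and N6-C2 form, so a five-membered ring closes. C4-C2 drops to a single bond, and the product shows C7-N3 as a double bond.

As drawn, from left to right, this step is a 1,3-dipolar cycloaddition of a nitrile imine to an alkene.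

From the structures the forecaster reasoned that the ester group on C4 would lower the empty orbital of the alkene. That should let the dipole react readily. The forecaster thought that the methyl group on C4 would cost some energy, since a bond from C7 would create a quaternary centre there. The forecaster reasoned that trading two pi bonds for two sigma bonds would release energy. It argued that a charge-separated dipole of high energy would become a neutral ring. It judged that the new quaternary centre would subtract only slightly.

Here the level is ωB97M-V/def2-TZVP//B3LYP-D3(BJ)/def2-SVP in the gas phase, energies are told in electronic energy and a barrier is measured from the separated molecules, save where something else is named. The saddle point then stands at a 5.9 kcal/mol barrier above the separated molecules, in electronic energy at ωB97M-V/def2-TZVP//B3LYP-D3(BJ)/def2-SVP in the gas phase. The blind forecast of 13.0 kcal/mol for the barrier in electronic energy above the separated molecules at ωB97M-V/def2-TZVP//B3LYP-D3(BJ)/def2-SVP in the gas phase came out 7.1 kcal/mol too high.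

Zero-point energy comes next, with a 7.3 kcal/mol barrier above the separated molecules, in electronic energy with zero-point energy at ωB97M-V/def2-TZVP//B3LYP-D3(BJ)/def2-SVP in the gas phase. Enthalpy follows with a 6.6 kcal/mol barrier above the separated molecules, in enthalpy at ωB97M-V/def2-TZVP//B3LYP-D3(BJ)/def2-SVP in the gas phase. The step to free energy brings a 19.1 kcal/mol barrier above the separated molecules, in free energy (harmonic, 1 atm) at ωB97M-V/def2-TZVP//B3LYP-D3(BJ)/def2-SVP in the gas phase. The treatment of low modes after Grimme gives each vibration an entropy between that of a harmonic oscillator and that of a free rotor, with softer vibrations closer to the rotor, while zero-point energy and enthalpy stay harmonic. That treatment brings a 19.5 kcal/mol barrier above the separated molecules, in free energy (low modes after Grimme, 1 atm) at ωB97M-V/def2-TZVP//B3LYP-D3(BJ)/def2-SVP in the gas phase. A change of standard state brings a 17.2 kcal/mol barrier above the separated molecules, in free energy (harmonic, 1 M) at ωB97M-V/def2-TZVP//B3LYP-D3(BJ)/def2-SVP in the gas phase and, with the low modes treated after Grimme, a 17.6 kcal/mol barrier above the separated molecules, in free energy (low modes after Grimme, 1 M) at ωB97M-V/def2-TZVP//B3LYP-D3(BJ)/def2-SVP in the gas phase.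

The second starting point is the complex that the two partners form. From this zero the calculation has a 12.7 kcal/mol barrier above the complex of the two partners, in electronic energy at ωB97M-V/def2-TZVP//B3LYP-D3(BJ)/def2-SVP in the gas phase. The free-energy counterpart is a 14.6 kcal/mol barrier above the complex of the two partners, in free energy (harmonic, 1 atm) at ωB97M-V/def2-TZVP//B3LYP-D3(BJ)/def2-SVP in the gas phase. The distance between the two zeros is a question of its own. Counted from the complex of the two partners the barrier in electronic energy at B3LYP-D3(BJ)/def2-SVP in the gas phase is 9.4 kcal/mol higher than counted from the separated molecules. The depth of the complex is no sharp number here: in a double-zeta basis close partners borrow each other's basis functions, and that lowers both the complex and the transition state by a few kcal/mol against the separated molecules.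

Now the end of the path. The geometry level has a -50.8 kcal/mol reaction energy between the minima at the two ends of the path, in electronic energy at B3LYP-D3(BJ)/def2-SVP in the gas phase. Next stands a -58.9 kcal/mol reaction energy between the minima at the two ends of the path, in electronic energy at ωB97M-V/def2-TZVP//B3LYP-D3(BJ)/def2-SVP in the gas phase. Last comes a -65.8 kcal/mol reaction energy between the separate, relaxed molecules of the two sides, in electronic energy at ωB97M-V/def2-TZVP//B3LYP-D3(BJ)/def2-SVP in the gas phase. The blind forecast of -57.0 kcal/mol for the reaction energy in electronic energy between the separate, relaxed molecules of the two sides at ωB97M-V/def2-TZVP//B3LYP-D3(BJ)/def2-SVP in the gas phase came out 8.8 kcal/mol too high.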